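The bonds to make, read off `Fc1cccc([N:5]=[N+:9]=[N-:3])c1.N#C[C:7](C#N)=[CH2:4]>>N#C[C:7]1(C#N)[N:5](c2cccc(F)c2)[N:9]=[N:3][CH2:4]1`: N5-C7 forms and N3-C4 forms. I see no bond that breaks outright. N5-N9 drops to a single bond. C7-C4 drops to a single bond. The product ring holds five atoms: N5, N9, N3, C4 and C7. C7 carries both cyano groups, C4 is the methylene end, and N5 keeps the fluorine-bearing aryl ring.

As drawn, from left to right, this step is a 1,3-dipolar cycloaddition of an azide to an alkene.

That gives me one saddle point to deal with. Now my questions. How high is it? Counted from where? Does the number stay put when I change the method on the same geometries?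

I need a convention before I quote anything: the level is ωB97M-V/def2-TZVP//B3LYP-D3(BJ)/def2-SVP in the gas phase, the energies are given in electronic energy and a barrier is counted from the separated molecules, unless something else is named. The saddle point carries a barrier of 18.3 kcal/mol above the separated molecules, in electronic energy at ωB97M-V/def2-TZVP//B3LYP-D3(BJ)/def2-SVP in the gas phase.

The two molecules also form a complex at the start of the path. That minimum is a starting point of its own. Counting from there, I write down a barrier of 23.1 kcal/mol above the complex of the two partners, in electronic energy at ωB97M-V/def2-TZVP//B3LYP-D3(BJ)/def2-SVP in the gas phase.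

How far apart do the two zeros lie? Counted from the complex of the two partners the barrier in electronic energy at B3LYP-D3(BJ)/def2-SVP in the gas phase is 6.8 kcal/mol higher than counted from the separated molecules. One caution: in a basis of this size each partner borrows the other's basis functions once the two are close, which lowers the complex and the transition state by a few kcal/mol against the separated molecules (basis-set superposition).

I move on to the method now. I keep every structure fixed and change the energy evaluation alone. Side by side, with the saddle point and the minima on both sides kept as optimised at B3LYP-D3(BJ)/def2-SVP, the barrier in electronic energy above the separated molecules in the gas phase comes to 11.2 kcal/mol at B3LYP-D3(BJ)/def2-SVP, 14.8 kcal/mol at B3LYP-D3(BJ)/def2-TZVP, 20.3 kcal/mol at M06-2X/def2-TZVP, 13.3 kcal/mol at PBE0-D3(BJ)/def2-TZVP and 18.3 kcal/mol at ωB97M-V/def2-TZVP.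

I measure each of the others against the number from the geometry's own method. From B3LYP-D3(BJ)/def2-SVP to B3LYP-D3(BJ)/def2-TZVP//B3LYP-D3(BJ)/def2-SVP the barrier, counted from the separated molecules, rises by 3.6 kcal/mol; both barriers are in electronic energy in the gas phase. For the next one, from B3LYP-D3(BJ)/def2-SVP to M06-2X/def2-TZVP//B3LYP-D3(BJ)/def2-SVP the barrier, counted from the separated molecules, rises by 9.1 kcal/mol; both barriers are in electronic energy in the gas phase. And for the third, from B3LYP-D3(BJ)/def2-SVP to PBE0-D3(BJ)/def2-TZVP//B3LYP-D3(BJ)/def2-SVP the barrier, counted from the separated molecules, rises by 2.1 kcal/mol; both barriers are in electronic energy in the gas phase.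

Now the end of the path. Where does the step lead, once the ring is closed?

I note a reaction energy of -9.5 kcal/mol between the minima at the two ends of the path, in electronic energy at B3LYP-D3(BJ)/def2-SVP in the gas phase.

I finish on a reaction energy of -15.4 kcal/mol between the minima at the two ends of the path, in electronic energy at ωB97M-V/def2-TZVP//B3LYP-D3(BJ)/def2-SVP in the gas phase.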